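Start with the ring of five atoms in which the bonds change, and read it off the reaction as drawn: `[CH:5]#[N+:4][NH-:9].CC(=O)N[C:2](C)=[CH2:1]>>CC(=O)N[C@:2]1(C)[NH:9][N:4]=[CH:5][CH2:1]1`. Going round that ring you meet C5, N4, N9, C2 and C1, and C1 closes the circle by joining C5.

The step drawn here, read from left to right, is a 1,3-dipolar cycloaddition of a nitrile imine to an alkene.

Now take the partners one at a time. One partner is `[CH:5]#[N+:4][NH-:9]`. Look at its three heavy atoms: C5 bears one hydrogen and a triple bond to N4, N4 carries the positive formal charge, and N9, with its own hydrogen and the negative formal charge, is tied to N4 by a single bond. The other partner is `CC(=O)N[C:2](C)=[CH2:1]`. Here C1 is a methylene end, double-bonded to C2, and C2 carries a methyl group and the amide nitrogen.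

You can check the outcome on the drawn product, `CC(=O)N[C@:2]1(C)[NH:9][N:4]=[CH:5][CH2:1]1`. In it N4 is double-bonded to C5, N9 still has its hydrogen, and C2 now bears four different groups. Two bonds form, C5-C1 and N9-C2. In the same step C1-C2 drops to a single bond and C5-N4 drops to a double bond.

So you have two new bonds and one path to walk along. For the energies to come, unless something else is named, barriers are counted from the complex of the two partners and given in electronic energy, in the gas phase, at B3LYP-D3(BJ)/def2-SVP. For the bonds, bond orders are Wiberg bond orders in the IAO basis and charges are IAO charges.

Where does the transition state lie? The transition state is reached at 23% of the stretch of the path in which the bonds change. And how high is it? The calculation gives a 12.3 kcal/mol barrier at B3LYP-D3(BJ)/def2-SVP in the gas phase, in electronic energy, above the complex of the two partners. Right beside that figure stands a 14.6 kcal/mol barrier at ωB97M-V/def2-TZVP//B3LYP-D3(BJ)/def2-SVP in the gas phase, in electronic energy, above the complex of the two partners.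

Which of the two new bonds has come further at that saddle point? At the transition state, C5-C1 is further along than N9-C2. And how would you place the saddle point on the way between the two ends? Early or late is judged here by the bond orders: on average the two forming bonds have come 22% of their way at the transition state (early under 40%, late over 60%), which makes it early; the place on the way, in per cent of the stretch, is a second measure.

Walk on along the path and keep your eye on C5-C1 and N9-C2: at 51% of the stretch of the path in which the bonds change, the electronic energy at B3LYP-D3(BJ)/def2-SVP in the gas phase is 1.5 kcal/mol below the complex of the two partners, with C5-C1 at 1.65 Å (bond order 0.85), N9-C2 at 2.49 Å (0.34).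

Do the two bonds change together or one after the other? Along the path N9-C2 lags behind C5-C1. In figures, C5-C1 reaches half of its change at 32% of the stretch of the path in which the bonds change, and N9-C2 reaches half of its change at 65% of that stretch. Along the path the bonds change in one stage.

Now turn to N9 and C2 once more, with C5 and C1 beside them: at 98% of the stretch of the path in which the bonds change, the electronic energy at B3LYP-D3(BJ)/def2-SVP in the gas phase is 38.4 kcal/mol below the complex of the two partners, with C5-C1 at 1.52 Å (bond order 1.00), N9-C2 at 1.69 Å (0.85). At 98% of that stretch the path is not yet at its end: the energy there lies 11.5 kcal/mol above the minimum at the product end of the path. Over the step as drawn, the calculation arrives at a reaction energy of -49.9 kcal/mol at B3LYP-D3(BJ)/def2-SVP in the gas phase, in electronic energy, between the minima at the two ends of the path.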